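For the step `C([N:4]([C@]12O[C@@H]3C[C@@H](c4ccccc4[C@H](C2)C3)C1)CC(N)=O)CC[CH2:9][Br:8]>>[C@@H]12C[C@H]3C[C@@](C[C@H](c4ccccc34)C2)([N+:4]2(CC(N)=O)CCC[CH2:9]2)O1.[Br-:8]`, what is the barrier, and how long are the two changing bonds at the saddle point?

The forecaster could see the structures and the bonds that change, but it could see no number of the calculation. In kind, the step is a cyclisation in which an amine drives out bromide from its own chain. In the reactant, N4 bears three carbon groups: a methylene with an amide group, a chain of four carbons, and a bridged ring carbon that also carries the ring oxygen. C9 is the last carbon of the chain and carries Br8. N4-C9 forms and C9-Br8 breaks. The product holds a new five-membered ring with a positive nitrogen, beside a bromide anion.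

The forecaster reasoned that a neutral molecule would become a tight ion pair. It reasoned that in the gas phase only attraction within the molecule would pay for separating the charges. The forecaster judged that a five-membered closure should carry a small penalty. Bromide should be a good leaving group, and a primary carbon should be open to attack. The forecaster thought that the bridged carbon on N4 and the neighbouring amide-bearing methylene would reduce the nucleophilicity of the nitrogen. It expected the amide group to turn toward the departing bromide and stabilise it at the saddle point. The forecaster concluded that these effects would balance at a single figure for the barrier. For the geometry, it expected C9-Br8 to stretch far, since the ion pair would need that to gain enough attraction. It also expected N4-C9 to be fairly short, since the ring constraint and the nitrogen's donation should pull N4 in.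

The neural network potential OrbMol v2 supplied the energies and coordinates. The scale is gas-phase electronic energy, from the minimum at the start of the path. This step has a barrier of 29.9 kcal/mol. The blind forecast of 23.0 kcal/mol for the barrier lies 6.9 kcal/mol under the calculated value. The balance of the step is a -3.5 kcal/mol reaction energy, from one end of the path to the other, the products lying together as an ion pair. The path started from one initial conformer.

Now the geometry of the saddle point. GFN2-xTB yielded the bond orders, of Wiberg's kind. The calculation assigns an N4-C9 bond order of 0.35 at the saddle point and a C9-Br8 bond order of 0.51.

For the new ring bond, the product has an N4-C9 length of 1.54 Å at the product end of the path. The saddle point has N4-C9 at 2.02 Å at the saddle. The guess of 2.05 Å for N4-C9 is 0.03 Å longer than the calculated value.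

For the carbon-bromine bond, the reactant has a C9-Br8 distance of 1.95 Å at the reactant end of the path. The computed saddle point shows C9-Br8 at 2.55 Å at the saddle. The forecast of 2.50 Å for C9-Br8 is 0.05 Å shorter than the calculated value. The potential was trained to match ωB97M-V/def2-TZVPD.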